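`c1cncc([C:9]2=[CH:7][CH:1]=[CH:5]C[CH2:8]2)c1`

A pyridine ring sits on C9, joined through the ring carbon next but one to its nitrogen, and C9 belongs to a six-membered carbon ring: `c1cncc([C:9]2=[CH:7][CH:1]=[CH:5]C[CH2:8]2)c1>>c1cncc([C:9]2=[CH:8]C[CH2:5][CH:1]=[CH:7]2)c1`. As drawn, from left to right, this step is a [1,5]-sigmatropic hydrogen shift. The reactant is a cyclohexadiene with the pyridine as its one substituent. Its two double bonds, C9-C7 and C1-C5, are joined through the single bond C7-C1, so C9, C7, C1 and C5 make up the diene, with C9 at one end of it. C8 is a methylene carbon bonded to C9, and it carries H8 and a second hydrogen. The remaining ring position is an unlabelled methylene group that links C8 to C5. C7, C1 and C5 each carry one hydrogen. C9 carries no hydrogen, and the pyridine is the one group on any reacting atom. The reacting atoms are the five carbons C8, C9, C7, C1 and C5 and the hydrogen H8. These carbons form a chain from C8 through the diene to C5, and the unlabelled methylene group bridges the two ends of that chain. The H8-C8 bond breaks and the H8-C5 bond forms. C8-C9 rises to a double bond, and C7-C1 rises to a double bond as well. C9-C7 drops to a single bond, and C1-C5 drops to a single bond. The product `[CH:1]1=[CH:7][C:9](c2cccnc2)=[CH:8]C[CH2:5]1` is again a cyclohexadiene, now with the diene C8, C9, C7, C1 and the pyridine on an inner diene carbon, C9; C5 is a methylene carbon holding the former H8, and C8 holds one hydrogen. On geometries from B3LYP-D3(BJ)/def2-SVP throughout: electronic energies in the gas phase, with barriers from the reactant at its lowest located minimum. Between M06-2X/def2-TZVP and ωB97M-V/def2-TZVP this step's barrier moves by -0.3 kcal/mol: from 45.6 kcal/mol to 45.3 kcal/mol. The class's own record, 502 steps computed alike: a median move of +0.2 kcal/mol, eight of ten from -0.4 kcal/mol to +1.0 kcal/mol: this step lies inside that span. Between M06-2X/def2-TZVP and ωB97M-V/def2-TZVP the class's median move is small, +0.2 kcal/mol: on a next step of this class computed alike it is the allowance that counts: 0.8 kcal/mol around the barrier at M06-2X/def2-TZVP with the median added, as in eight of ten or more of these steps. Tried on this step: 45.8 kcal/mol expected, 45.3 kcal/mol found at ωB97M-V/def2-TZVP: off by 0.5 kcal/mol, inside the allowance.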